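I begin at the reactant end of the path, with the ring whole and every bond as drawn. Here is the step: `CN(C)C(=O)C[C:9]1([Br:4])[N:1]=[N:2]1>>CN(C)C(=O)C[C:9][Br:4].[N:1]#[N:2]`. For now I stay with the drawing. I read the left side. I see a three-membered ring. Its atoms are C9, N1 and N2. N1 and N2 share a double bond, and each of them is bonded to C9. C9 carries two further groups: Br4 and a methylene carbon. That methylene carbon leads on to the dimethylamide group, which stands outside the ring. Now the right side. C9 has two neighbours there, Br4 and the methylene carbon. N1 and N2 have left as a molecule of their own, `[N:1]#[N:2]`. So C9-N1 breaks and C9-N2 breaks. Two bonds break, and that is my whole list of bonds broken as drawn. No bond forms between atoms that were apart on the left. N1-N2 is drawn double on the left and triple on the right. C9-Br4 is drawn single on both sides. The dimethylamide group is drawn alike on both sides. As drawn, from left to right, this step is a loss of dinitrogen from a diazirine to a carbene.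

That settles the bonds. What stays open is the height of the climb and the place of its top. I need my terms fixed for that. Unless something else is named, barriers are counted from the minimum at the reactant end of the path and given in electronic energy, in the gas phase, at B3LYP-D3(BJ)/def2-SVP. The bond orders are of Wiberg's kind, in the IAO basis.

I stop on the climb and read C9-N1 and C9-N2. 26% of the way along the stretch of the path in which the bonds change, the electronic energy at B3LYP-D3(BJ)/def2-SVP in the gas phase lies 32.3 kcal/mol above the minimum at the reactant end of the path; C9-N1 measures 1.67 Å (bond order 0.77), C9-N2 measures 1.92 Å (0.66). Where does the transition state lie? The transition state comes at 36% of the stretch of the path in which the bonds change. How far have the bond changes come at that saddle point? Judged by how far the bond changes have come at the transition state, 42% on average (under 40% early, over 60% late), the transition state is central; the per cent of the stretch says where it lies on the way, which is another measure. How high does that saddle point stand? The calculation finds a barrier of 34.2 kcal/mol above the minimum at the reactant end of the path, in electronic energy at B3LYP-D3(BJ)/def2-SVP in the gas phase. Beside it stands a barrier of 34.4 kcal/mol above the minimum at the reactant end of the path, in electronic energy at ωB97M-V/def2-TZVP//B3LYP-D3(BJ)/def2-SVP in the gas phase.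

I hold on to that height and go on along the path. Along the path the bonds change in one stage. Then I read C9-N1 and C9-N2 once again. 95% of the way along the stretch of the path in which the bonds change, the electronic energy at B3LYP-D3(BJ)/def2-SVP in the gas phase lies 18.1 kcal/mol above the minimum at the reactant end of the path; C9-N1 measures 2.47 Å (bond order 0.07), C9-N2 measures 2.72 Å (0.05). At 95% of that stretch the path is not yet at its end: the energy there lies 8.4 kcal/mol above the minimum at the product end of the path. The step comes out with a 9.7 kcal/mol reaction energy between the minima at the two ends of the path, in electronic energy at B3LYP-D3(BJ)/def2-SVP in the gas phase.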